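Read from the left of `C=[CH:6][C:3](C)(C[CH:8]=[O:4])[NH2:9]>>[H]/[N:9]=[C:3](\C)C[CH:8]([OH:4])[CH:6]=C`, the reactant has four groups on C3: an amino group, a methyl group, a vinyl group and a methylene group that leads to the aldehyde carbon C8. Sorted by what happens to the bonds, this step stands with steps that start from one molecule, from a public data set, recomputed at one level, in which likewise a carbon-carbon bond forms, a hydrogen-oxygen bond forms, a carbon-carbon bond breaks, a hydrogen-nitrogen bond breaks, a carbon-nitrogen single bond becomes a double bond and a carbon-oxygen double bond becomes a single bond. For the class it counts which bonds change and which of them share an atom, nothing else in the molecule; no member has more than 10 non-hydrogen atoms. The reactant is one open-chain molecule, an amino aldehyde in which C3 bears no hydrogen. The vinyl group is bonded to C3 through C6, which carries one hydrogen and a terminal methylene group. The nitrogen N9 carries two hydrogens, one of them H9. C8 is the aldehyde carbon, double-bonded to O4 and carrying one hydrogen, and one methylene carbon separates it from C3. At the saddle point the reacting atoms C3, N9, H9, O4, C8 and C6 form a ring of six atoms. The C3-C6 bond breaks and the C8-C6 bond forms, which detaches the vinyl group from C3 and attaches it at C8. The N9-H9 bond breaks and the O4-H9 bond forms, with H9 now on oxygen. C8-O4 drops to a single bond, and C3-N9 rises to a double bond. The product holds a new imine function, with C3 bearing the methyl and methylene groups and N9 one hydrogen, and a new secondary alcohol at C8, which bears the vinyl group. In this class one molecule passes through the saddle point; its barriers here are measured from the minimum at the reactant end of the path, at B3LYP-D3(BJ)/def2-SVP, on that level's own geometries and harmonic frequencies, the gas ideal at 1 atm, 298.15 K. The Gibbs free energy of activation is the electronic barrier plus the changes in zero-point energy and thermal enthalpy, plus the entropy term, which is minus the temperature times the change in entropy. The electronic barrier of this step, 54.3 kcal/mol, becomes 53.3 kcal/mol in free energy: the correction amounts to -1.0 kcal/mol. Four in five of 53 counted steps of the class show a correction from -3.8 kcal/mol to -1.2 kcal/mol, median -2.5 kcal/mol; this step's correction lies over that range. For a further step of the class: its electronic barrier less 2.5 kcal/mol, margin 1.3 kcal/mol: enough in at least four of five counted steps. On this step the rule predicts 51.8 kcal/mol, the calculation finds 53.3 kcal/mol, 1.5 kcal/mol away, outside the margin.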